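This case begins with what the forecaster could see. It had the drawn structures, the bonds that change, the level, the medium and the question asked. It saw no number of the calculation: no length, no bond order, no energy. The step as drawn is `COC(=O)C[N+:7](=[CH2:6])[O-:3].CO/[CH:4]=[CH:8]/C#N>>COC(=O)C[N:7]1[CH2:6][C@H:4](OC)[C@@H:8](C#N)[O:3]1`.

The step drawn here, read from left to right, is a 1,3-dipolar cycloaddition of a nitrone to an alkene.

Partner A is `[CH2:6]=[N+:7]([O-:3])CC(=O)OC`, which bears O3, C6 and N7, and partner B is `CO/[CH:4]=[CH:8]/C#N`, which bears C4 and C8.

Reading the drawing from left to right, C6 is a methylene end joined by a double bond to N7. N7 also bears O3 and a chain that ends in the ester group. In partner B a double bond joins C4 and C8, with the methoxy group on C4 and the cyano group on C8. Two bonds form, C6-C4 and O3-C8, and a five-membered ring closes through N7, C6, C4, C8 and O3. C6-N7 drops to a single bond, and C4-C8 drops to a single bond as well. The ester chain stays on N7 in the product.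

From these structures the forecaster reasoned that the alkene would be push-pull, with the cyano group withdrawing electron density and the methoxy group donating it. It reasoned that conjugation would turn C4 into the electrophilic carbon of the alkene and leave excess electron density on C8. The forecaster mistakenly thought that the nitrone would be nucleophilic mainly at its carbon end, C6, whereas a nitrone's nucleophilic end is the oxygen. On that mistaken premise, the dominant interaction should be C6 reaching for C4. The forecaster concluded that C6-C4 would be the more advanced bond at the transition state, with O3-C8 lagging. It judged that each bond could be given a length on this reasoning, with O3-C8 noticeably the longer. The forecaster argued that the methoxy group would blunt the electrophilicity of the alkene and that this would raise the barrier somewhat. The forecaster assumed that the step would release energy and that the two bonds would still be long and unequal at the transition state. It concluded that the transition state would sit early along the path, and it guessed one figure for the electronic barrier.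

The calculation locates a saddle point with a single imaginary frequency of 486i cm-1, and the path runs in one stage. The question of geometry comes next, taken one bond at a time. The optimised structure has C6-C4 at 1.99 Å at the transition state. The forecast of 2.15 Å for C6-C4 is 0.16 Å longer than the calculated value. The carbon-oxygen contact stands at the same point as O3-C8 at 2.33 Å. The forecast of 2.35 Å for O3-C8 is 0.02 Å longer than the calculated value and counts as a hit. For scale, the finished ring has C6-C4 at 1.54 Å at the product end of the path and O3-C8 at 1.44 Å.

Lengths alone leave open how far the electrons have moved, and for that a further measure is needed. By bond order is meant the Wiberg bond order in the IAO basis, by charge the IAO charge, at B3LYP-D3(BJ)/def2-SVP. The computed structure carries C6-C4 with a bond order of 0.48 at the transition state and O3-C8 with a bond order of 0.27. Measured against the ring, C6-C4 has covered 49% of the way to its product bond order. On the same scale, O3-C8 has covered 28% of the way to its product bond order. The two forming bonds have made 39% of their change in bond order on average. The blind forecast that the transition state would be early holds: the transition state is early.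

The bonds of the old framework can be read at the same point, and they stand as C6-N7 with a bond order of 1.30 at the transition state, C4-C8 with a bond order of 1.39 and N7-O3 with a bond order of 1.28. The motion over the saddle point is a separate matter: of the stretching of the two forming bonds in the imaginary mode, C6-C4 makes up 89%.

What of the flow of electrons between the molecules? Partner A has given up 0.08 e of charge at the transition state, and partner B has taken up 0.08 e of charge at the transition state. The frontier orbitals can be set beside this: the gap from the HOMO of partner B to the LUMO of partner A at B3LYP-D3(BJ)/def2-SVP, 6.0 eV, is larger than the gap from the HOMO of partner A to the LUMO of partner B at B3LYP-D3(BJ)/def2-SVP, 5.4 eV.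

The energies remain. The setting, unless another is named: electronic energy, ωB97M-V/def2-TZVP//B3LYP-D3(BJ)/def2-SVP, the gas phase, with a barrier measured from the separated molecules. The path computed for this step runs through the exo saddle point, though the endo one is lower in energy. Over the whole step the calculation arrives at a -26.8 kcal/mol reaction energy in electronic energy between the separate, relaxed molecules of the two sides at ωB97M-V/def2-TZVP//B3LYP-D3(BJ)/def2-SVP in the gas phase. The climb can be split by partner: the 14.8 kcal/mol of electronic energy to distort partner A, the 18.2 kcal/mol of electronic energy to distort partner B and the electronic interaction energy of -22.0 kcal/mol between them add up to the barrier of 11.0 kcal/mol in electronic energy above the separated molecules at B3LYP-D3(BJ)/def2-SVP in the gas phase. In the setting named above, the calculation gives a barrier of 17.9 kcal/mol in electronic energy above the separated molecules at ωB97M-V/def2-TZVP//B3LYP-D3(BJ)/def2-SVP in the gas phase. The blind forecast of 13.0 kcal/mol for the barrier in electronic energy above the separated molecules at ωB97M-V/def2-TZVP//B3LYP-D3(BJ)/def2-SVP in the gas phase lies 4.9 kcal/mol under the calculated value.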